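`CCOC(=O)[C:7]1=[C:1](C(=O)OC)[CH2:5][S:4](=O)(=O)[CH2:9]1`

A: The bonds to settle are C5-S4, C9-S4, C5-C1, C7-C9 and C1-C7, all in `CCOC(=O)[C:7]1=[C:1](C(=O)OC)[CH2:5][S:4](=O)(=O)[CH2:9]1>>CCOC(=O)[C:7]([C:1](C(=O)OC)=[CH2:5])=[CH2:9].O=[S:4]=O`.

B: Which of them are broken outright?

A: C5-S4 and C9-S4 break. Both join the sulfur S4 to a ring methylene carbon, C5 on one side and C9 on the other.

B: And what is made? I count no new connection between atoms that were apart.

A: Right, no bond forms in that sense. C5-C1 rises to a double bond and C7-C9 rises to a double bond, while C1-C7 drops to a single bond.

B: Walk me round the ring as drawn.

A: Start at S4, which carries two oxygens. Go to C5, then to C1, which bears the methyl ester group, then to C7, which bears the ethyl ester group, then to C9 and back to S4. That makes five ring atoms, with the one ring double bond between C1 and C7.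

B: So the double bond lies between the two ester-bearing carbons, and the two methylene carbons are the neighbours of sulfur?

A: Yes. S4 leaves with its two oxygens as `O=S=O`, and the four carbons C5, C1, C7 and C9 stay joined as an open chain, `[CH2:5]=[C:1]([C:7](=[CH2:9])C(=O)OCC)C(=O)OC`, with C5 and C9 as its methylene ends.

B: What happens to the ester groups?

A: As drawn, each ester group stays on its carbon, C1 or C7.

B: And what do the structures leave open?

A: The height of the barrier. That takes a calculation on the saddle point between the sulfone and the diene.

B: No structure was relaxed in a solvent: each number there rests on single points at the gas-phase geometries and is set against the gas phase; energies are electronic, at B3LYP-D3(BJ)/def2-SVP, the barrier counted from the minimum at the reactant end of the path; 0.5 kcal/mol or less counts as about the same.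

A: For the loss of S4 from the ring, the calculation gives a barrier of 21.2 kcal/mol in the gas phase.

B: For acetonitrile, the conductor-like model raises the barrier by 1.0 kcal/mol; SMD raises it by 1.5 kcal/mol.

A: For toluene, the conductor-like model raises the barrier by 0.7 kcal/mol; SMD raises it by 1.0 kcal/mol.

B: Between the two solvents in the conductor-like model the barrier differs by 0.3 kcal/mol, which counts as about the same.

A: By charge is meant the IAO charge.

B: The labelled atoms are S4, C5, C1, C7 and C9 as drawn: C5-S4 and C9-S4 break, C5-C1 and C7-C9 rise to double bonds, and C1-C7 drops to a single bond.

A: Signs aside, the labelled atoms bear 0.65 e less charge at the transition state than at the reactant end of the path. Of every 100 steps computed alike whose labelled atoms bear over 0.10 e less charge, signs aside, at the transition state, acetonitrile in the conductor-like model lowers the barrier in 31, leaves it about the same in 36 and raises it in 33: this step is one of the 33 with the higher barrier; in SMD acetonitrile raises this step's barrier. With the geometries unchanged, a better level, ωB97M-V/def2-TZVP, gives this step a gas-phase barrier of 35.1 kcal/mol.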